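`C[C@H:2]([CH3:8])[Se@:4](c1ccc(Cl)cc1)=[O:6]`

The selenium atom Se4 of `C[C@H:2]([CH3:8])[Se@:4](c1ccc(Cl)cc1)=[O:6]` carries three groups as drawn: a doubly bonded oxygen, O6; a benzene ring with chlorine para to selenium; and an isopropyl group attached through C2. Next to Se4, C2 bears one hydrogen and two methyl groups, and one of these methyl carbons is C8, which holds H8. The step as drawn is `C[C@H:2]([CH3:8])[Se@:4](c1ccc(Cl)cc1)=[O:6]>>C[CH:2]=[CH2:8].Clc1ccc([Se:4][OH:6])cc1`. The step drawn here, read from left to right, is a selenoxide syn elimination. Two molecules stand on the product side. One is propene, `[CH2:8]=[CH:2]C`, in which C2 bears the remaining methyl group and one hydrogen, and C8 is a methylene end. The other is a selenenic acid, `[OH:6][Se:4]c1ccc(Cl)cc1`, in which Se4 bears the chlorophenyl ring and a hydroxyl group made up of O6 and the former H8. The H8-O6 bond is new on the product side. The H8-C8 bond is gone, as H8 passes from C8 to O6. The C2-Se4 bond is lost as well, and this separates the three-carbon chain from selenium. C8-C2 rises to a double bond. The selenium-oxygen bond is drawn double on the reactant side and single on the product side. The geometries come from B3LYP-D3(BJ)/def2-SVP and stay the same at both levels; by reaction energy is meant the difference between the separate, relaxed molecules of the two sides; electronic energies in the gas phase are used throughout. This step's reaction energy reads -3.2 kcal/mol at B3LYP/def2-SVP and 4.6 kcal/mol at B3LYP-D3(BJ)/def2-SVP: a shift of +7.8 kcal/mol; the reaction energy's sign turns between the two levels. For this class (99 counted steps), the shift has its median at +8.2 kcal/mol; +6.4 kcal/mol to +11.7 kcal/mol holds eight of ten; among those counted, this step lies inside that span. As to a further step of the class, the estimate of the reaction energy at B3LYP-D3(BJ)/def2-SVP is the value at B3LYP/def2-SVP plus 8.2 kcal/mol, allowing 3.5 kcal/mol, that span's farthest reach from its median; what the margin covers is the shift's spread among the counted steps, not the error of either level. On this step: -3.2 kcal/mol plus 8.2 kcal/mol gives 5.0 kcal/mol, against 4.6 kcal/mol at B3LYP-D3(BJ)/def2-SVP; the two values lie 0.4 kcal/mol apart, inside the margin.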